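`COC(OC)/[CH:2]=[S+:9]/[O-:6].CC(=O)[C:1]#[CH:7]`

On the left of the arrow, C2 bears a dimethoxymethyl group and a hydrogen and is doubly bonded to S9, which carries O6. S9 has the formal positive charge and O6 the formal negative one. In the partner, C1 of the triple bond bears the acetyl group and C7 bears a hydrogen. The reaction as drawn is `COC(OC)/[CH:2]=[S+:9]/[O-:6].CC(=O)[C:1]#[CH:7]>>COC(OC)[C@@H:2]1[S:9][O:6][CH:7]=[C:1]1C(C)=O`.

What does the step make? Two bonds form, C2-C1 and O6-C7, and C2-S9 drops to a single bond. C1-C7 stands as a double bond in the product, which holds a ring of five atoms. As drawn, from left to right, this step is a 1,3-dipolar cycloaddition of a sulfine (a thiocarbonyl oxide) to an alkyne.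

How high should the climb be, and how much should the step release? The forecaster reasoned that the acetyl group on C1 would make C7 the electrophilic end of the triple bond. It reasoned that O6 should lead the approach at C7. It thought that this polarisation would ease the climb. The forecaster judged sulfines to be only modestly reactive, and it expected the acetal group near C2 to add some hindrance. The forecaster reasoned that two new single bonds and a conjugated double bond should make the step strongly favourable, but it expected the weak ring sulfur-oxygen bond to work against that.

So what is the barrier? First, the convention: unless something else is named, an energy here is an electronic energy at ωB97M-V/def2-TZVP on geometries from B3LYP-D3(BJ)/def2-SVP in the gas phase, and a barrier is counted from the separated molecules. The calculation finds a 15.9 kcal/mol barrier in electronic energy above the separated molecules at ωB97M-V/def2-TZVP//B3LYP-D3(BJ)/def2-SVP in the gas phase. The blind forecast of 17.0 kcal/mol for the barrier in electronic energy above the separated molecules at ωB97M-V/def2-TZVP//B3LYP-D3(BJ)/def2-SVP in the gas phase was 1.1 kcal/mol too high, which counts as a hit.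

Does the kind of energy change that number? Next comes a 17.3 kcal/mol barrier in electronic energy with zero-point energy above the separated molecules at ωB97M-V/def2-TZVP//B3LYP-D3(BJ)/def2-SVP in the gas phase. The enthalpy of activation is the heat content of the saddle point minus that of the starting molecules, with zero-point and thermal energy included. Its value is a 16.7 kcal/mol barrier in enthalpy above the separated molecules at ωB97M-V/def2-TZVP//B3LYP-D3(BJ)/def2-SVP in the gas phase. The step to free energy brings a 30.2 kcal/mol barrier in free energy (harmonic, 1 atm) above the separated molecules at ωB97M-V/def2-TZVP//B3LYP-D3(BJ)/def2-SVP in the gas phase. Treating the low modes after Grimme yields a 31.1 kcal/mol barrier in free energy (low modes after Grimme, 1 atm) above the separated molecules at ωB97M-V/def2-TZVP//B3LYP-D3(BJ)/def2-SVP in the gas phase. The molar standard state gives a 28.3 kcal/mol barrier in free energy (harmonic, 1 M) above the separated molecules at ωB97M-V/def2-TZVP//B3LYP-D3(BJ)/def2-SVP in the gas phase. With both treatments at once, the result is a 29.2 kcal/mol barrier in free energy (low modes after Grimme, 1 M) above the separated molecules at ωB97M-V/def2-TZVP//B3LYP-D3(BJ)/def2-SVP in the gas phase.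

From where is the climb counted? A second count yields a 23.1 kcal/mol barrier in electronic energy above the complex of the two partners at ωB97M-V/def2-TZVP//B3LYP-D3(BJ)/def2-SVP in the gas phase. In enthalpy it gives a 22.5 kcal/mol barrier in enthalpy above the complex of the two partners at ωB97M-V/def2-TZVP//B3LYP-D3(BJ)/def2-SVP in the gas phase. With the low modes after Grimme and the molar standard state, it gives a 24.6 kcal/mol barrier in free energy (low modes after Grimme, 1 M) above the complex of the two partners at ωB97M-V/def2-TZVP//B3LYP-D3(BJ)/def2-SVP in the gas phase. Counted from the complex of the two partners the barrier in electronic energy at B3LYP-D3(BJ)/def2-SVP in the gas phase is 10.9 kcal/mol higher than counted from the separated molecules. Keep basis-set superposition in mind: with a double-zeta basis, partners that sit close use each other's basis functions, so the complex and the saddle point both come out a few kcal/mol too low relative to the separated molecules.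

Where does the step lead? The step ends with a -61.9 kcal/mol reaction energy in electronic energy between the separate, relaxed molecules of the two sides at ωB97M-V/def2-TZVP//B3LYP-D3(BJ)/def2-SVP in the gas phase. The path carries a -53.8 kcal/mol reaction energy in electronic energy between the minima at the two ends of the path at ωB97M-V/def2-TZVP//B3LYP-D3(BJ)/def2-SVP in the gas phase. A further value is a -64.6 kcal/mol reaction energy in electronic energy between the minima at the two ends of the path at B3LYP-D3(BJ)/def2-SVP in the gas phase. The blind forecast of -30.0 kcal/mol for the reaction energy in electronic energy between the separate, relaxed molecules of the two sides at ωB97M-V/def2-TZVP//B3LYP-D3(BJ)/def2-SVP in the gas phase was 31.9 kcal/mol too high.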